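We begin with the drawn structures on the board: `c1(-n2nc(-c3cccnc3)c(/[CH:5]=[CH:8]/C(Nc3cc(CO)ccc3)=O)c2)ccccc1.[cH:1]1[cH:9][cH:6]o[cH:2]1>>c1c(c(-c2cccnc2)nn1-c1ccccc1)[C@@H:5]1[C@H:8]([C@H:2]2[CH:1]=[CH:9][C@@H:6]1O2)C(=O)Nc1cccc(c1)CO`. On the left, C8 carries the amide carbonyl and C5 carries the five-membered ring with two nitrogens, and a double bond joins these two carbons. In the furan, the oxygen sits between C6 and C2, and C9 and C1 complete the ring. On the right, C5-C6 and C8-C2 are new bonds. C8-C5 falls to a single bond, C6-C9 and C1-C2 drop to single bonds, and C9-C1 becomes a double bond. The oxygen now bridges C6 and C2.

This is a Diels-Alder reaction.

Before we write any number, let us retell how a forecaster reasoned from this drawing. The forecaster was given the drawings, the bonds that change, the method and what was asked, but no number. The forecaster reasoned that furan should be a poor diene because the reaction would give up the stabilisation of its aromatic ring. It argued that an amide should be a weak acceptor because its nitrogen lone pair would feed the carbonyl. It thought the ring on C5 would further blunt the electrophilicity of the alkene, and it expected that conjugation to be partly lost at the transition state. That ring should also add hindrance. The forecaster pictured furan lying on the wide aromatic surface of the substrate, and it reasoned that part of that contact would be lost at the transition state. Each of these points should push the barrier up.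

For the two forming bonds, the forecaster reasoned that the carbonyl should make C5 the electrophilic end. It expected the furan carbon C6 to bond there first. The ring on C5 should oppose this through hindrance and donation, and it might also favour C8-C2 by stabilising developing character at C5. The forecaster judged that the pull of the carbonyl would win narrowly. It concluded that C5-C6 should be the shorter of the two at the transition state.

Now we turn to the calculation. Both geometries and energies come from OrbMol v2 (a neural network potential). The potential mimics ωB97M-V with def2-TZVPD. A small network taught on related steps at the potential's target DFT level corrected geometries and energies alike. For the height of the climb we need one convention: the scale is gas-phase electronic energy, from the two partners' complex. The computation finds a barrier that comes to 27.0 kcal/mol. The blind forecast of 26.0 kcal/mol for the barrier proved 1.0 kcal/mol too low. For the energy balance of the step we write down a -4.8 kcal/mol reaction energy from the first minimum to the last. Just one starting arrangement and conformer of the partners was followed.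

We put the new bonds of the product on the board too, with a C5-C6 separation of 1.56 Å at the end of the path and C8-C2 measuring 1.57 Å at the product end of the path.

Next we need one more convention: the charges and the Wiberg bond orders stem from GFN2-xTB. Around the old furan ring we read C6-C9 with a bond order of 1.28 at the transition state, C9-C1 with a bond order of 1.57 and C1-C2 with a bond order of 1.30. On the substrate side we have C8-C5 with a bond order of 1.38.

Now the forming bonds. The optimised structure has C5-C6 of length 2.03 Å at the saddle point. The guess of 2.13 Å for C5-C6 lay 0.10 Å too long. Beside that length we write C5-C6 with a bond order of 0.42 and C8-C2 with a bond order of 0.34. One length remains on our list, and the computation gives C8-C2 measuring 2.16 Å in the transition structure. The forecast of 2.25 Å for C8-C2 was 0.09 Å too long. The carbonyl group on the alkene lies under the diene (endo), and the other approach is not told here.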